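A forecaster working on this case alone had the drawn species in view: which atoms are bonded, where the formal charges stand, which hydrogens must change partners. No computed energy, length or bond order was in view. The reaction as drawn is `c1ccc(c(c1F)NC(C1CCCC=1[C@@](OC)([NH2+:10]CCC)[O-:2])=O)F.c1c[c:1](=[O:3])[nH:6]cc1>>[NH:10](CCC)[C@@]([OH:2])(C1CCCC=1C(Nc1c(F)cccc1F)=O)OC.[OH:3][c:1]1cccc[n:6]1`. The step is a proton relay via 2-pyridone which converts a zwitterionic tetrahedral adduct into the neutral one.

In the substrate N10 carries H10 and a formal positive charge, and O2 carries a formal negative charge. Both atoms are bonded to the same carbon, which also bears the methoxy group. In the pyridone H6 is bonded to N6, and O3 is bonded to C1. In the products the former H6 is bonded to O2 and the former H10 is bonded to O3, and no formal charge remains. The bonds O2-H6 and H10-O3 form; N10-H10 and N6-H6 break.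

The forecaster judged the charge-separated substrate to be a very high-energy species. It reasoned that neutralising the adjacent charges would release much energy despite the less favoured tautomer among the products. The step should therefore be strongly downhill. The forecaster reasoned that O2 would be the stronger driving partner and that H6 would move first. H10 should complete its transfer afterwards. The forecaster judged the energy cost to lie mainly in the brief development of pyridonate character before H10 moved, and it reasoned that this cost would set the barrier. At the transition state H6 should stand close to the centre between N6 and O2. The forecaster reasoned that an exothermic step should keep H6 slightly nearer N6 in relative terms. It expected N6-H6 to be stretched and O2-H6 to be forming, each beyond a normal covalent bond.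

A neural network potential named OrbMol v2 gave both geometries and energies. The measure is gas-phase electronic energy, from the starting minimum; in that minimum the molecules lie together as a single complex.

For the step as a whole the computation shows a reaction energy that comes to -2.9 kcal/mol from one end of the path to the other, with the products still together as one complex. At this level, and measured from complex to complex, the step is less downhill than the forecaster expected. The transition state stands at a barrier of 4.6 kcal/mol. The blind guess of 3.0 kcal/mol for the barrier lies 1.6 kcal/mol under the calculated value. The barrier starts from one conformer and arrangement of the partners, and a lower one is not ruled out.

The next question is how the two transferring hydrogens stand at the saddle point. H10 moves from N10 to O3 across the step. The reactant has N10-H10 at 1.04 Å at the start of the path, and the saddle point has N10-H10 of length 1.10 Å in the transition structure. The product has an H10-O3 separation of 1.00 Å in the path's last minimum, and the saddle point has H10-O3 of length 1.48 Å in the transition state. Wiberg bond orders come from GFN2-xTB. The saddle point carries N10-H10 with a bond order of 0.69 in the transition state and H10-O3 with a bond order of 0.19, beside O3-C1 with a bond order of 1.39.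

H6 moves from N6 to O2 across the step. Its two bonds at the transition state carry N6-H6 with a bond order of 0.37 and O2-H6 with a bond order of 0.50. The optimised reactant has an N6-H6 separation of 1.05 Å at the start of the path, and the saddle point has N6-H6 of length 1.34 Å in the transition structure. The forecast of 1.22 Å for N6-H6 is 0.12 Å shorter than the calculated value. The product shows O2-H6 measuring 0.99 Å at the path's end, and the saddle point shows O2-H6 measuring 1.16 Å at the transition state. The guess of 1.30 Å for O2-H6 is 0.14 Å longer than the calculated value. The potential was fitted to ωB97M-V with def2-TZVPD. The energy of the saddle point was lowered by three tenths of a kcal/mol, to agree with DFT on like steps. The electronic energies contain no zero-point energy, while a hydrogen moves in this step. Not drawn is a hydrogen bond at all three points, from a hydrogen on nitrogen of the substrate to O2.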